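`c1cncc([C:1]([C:3]2=[C:9]([CH3:6])CCCC2)=[O:8])c1`

A: Start with the carbonyl carbon C1. It bears O8, a pyridine ring and C3. C3 is double-bonded to C9, and C9 carries the methyl carbon C6, which holds H6. Besides the pyridine ring, the reactant has one six-membered carbon ring.

B: Which atoms lie on the chain from the methyl group to the oxygen?

A: Reading along the bonds: C6, C9, C3, C1, O8. The step as drawn is `c1cncc([C:1]([C:3]2=[C:9]([CH3:6])CCCC2)=[O:8])c1>>c1cncc(/[C:1](=[C:3]2\CCCC[C:9]2=[CH2:6])[OH:8])c1`.

B: What has to change on the way across?

A: H6 moves from C6 to O8, so H6-O8 forms and H6-C6 breaks. C6-C9 rises to a double bond, and C3-C1 rises to a double bond. C9-C3 drops to a single bond, and C1-O8 drops to a single bond. On the right, C6 stands as a methylene end on C9, and O8 carries the former H6. The step drawn here, read from left to right, is a [1,5] sigmatropic shift of hydrogen from a methyl group, cis to the carbonyl group, to the oxygen of an enone or enal, giving a dienol.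

B: What would a forecaster have made of the structures alone?

A: The forecaster reasoned that the carbonyl would be sacrificed with oxygen as the acceptor. It expected a barrier larger than that of a purely hydrocarbon hydrogen shift. The forecaster reasoned that the product would lie above the reactant, so the transition state should resemble it and be late. The forecaster expected H6-C6 and H6-O8 to change together, and it expected a single smooth stage.

B: On what terms do we read the calculation?

A: The level is B3LYP-D3(BJ)/def2-SVP in the gas phase, the energies are given in electronic energy and a barrier is counted from the minimum at the reactant end of the path, unless something else is named. By bond order is meant the Wiberg bond order in the IAO basis, by charge the IAO charge.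

B: Take H6-O8 and H6-C6 first. Where do they stand?

A: Once 8% of the stretch of the path in which the bonds change lies behind, the electronic energy at B3LYP-D3(BJ)/def2-SVP in the gas phase has come to 11.9 kcal/mol above the minimum at the reactant end of the path; H6-O8 measures 1.80 Å (bond order 0.05), H6-C6 measures 1.10 Å (0.88).

B: Where does the transition state lie?

A: The transition state is reached at 44% of the stretch of the path in which the bonds change. The blind forecast that the transition state would be late does not hold: judged by how far the bond changes have come at the transition state, 53% on average (under 40% early, over 60% late), the transition state is central; the per cent of the stretch says where it lies on the way, which is another measure.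

B: How high is it?

A: The calculation gives a barrier of 33.4 kcal/mol above the minimum at the reactant end of the path, in electronic energy at ωB97M-V/def2-TZVP//B3LYP-D3(BJ)/def2-SVP in the gas phase. The path's own figure is a barrier of 28.8 kcal/mol above the minimum at the reactant end of the path, in electronic energy at B3LYP-D3(BJ)/def2-SVP in the gas phase. The blind forecast of 42.0 kcal/mol for the barrier in electronic energy above the minimum at the reactant end of the path at B3LYP-D3(BJ)/def2-SVP in the gas phase proved 13.2 kcal/mol too high.

B: Do H6-C6 and H6-O8 change together, or one after the other?

A: At the transition state, H6-C6 and H6-O8 are about equally far along. H6-C6 has made half of its change by 42% of the stretch of the path in which the bonds change. H6-O8 has made half of its change by 44% of that stretch. The blind forecast that the two bonds would change together along the path is left without a verdict here.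

B: And what do H6-O8 and H6-C6 look like beyond the saddle point?

A: Once 74% of the stretch of the path in which the bonds change lies behind, the electronic energy at B3LYP-D3(BJ)/def2-SVP in the gas phase has come to 19.5 kcal/mol above the minimum at the reactant end of the path; H6-O8 measures 0.99 Å (bond order 0.72), H6-C6 measures 1.72 Å (0.11). From the point at 74% of that stretch the energy has 8.5 kcal/mol yet to fall to the minimum at the product end of the path. The calculation adds a reaction energy of 11.0 kcal/mol between the minima at the two ends of the path, in electronic energy at B3LYP-D3(BJ)/def2-SVP in the gas phase.

B: How many stages does the path have?

A: The blind forecast that the path would run in one stage holds: the path has a single stage.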